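On seeing `C(#N)c1nccc(c1)-c1ccc2c([C@@H](CC(=O)OC[C:2]#[CH:1])C(C(=O)OCC#C)=C(O2)N)c1.c1cc(ccc1[N:3]=[N+:7]=[N-:9])OC>>c1(nccc(-c2ccc3c(c2)[C@@H](CC(OC[c:2]2[cH:1][n:3](-c4ccc(cc4)OC)[n:7][n:9]2)=O)C(=C(N)O3)C(=O)OCC#C)c1)C#N`, the forecaster thought that the alkyne was not strongly activated. The forecaster was given the drawings, the changing bonds, the method and what was asked, and no number. This is a cycloaddition of an azide to a terminal alkyne that gives the 1,4-triazole.

The substrate carries two ester groups, and each ester ends in a methylene group and a terminal alkyne. The labelled alkyne has C1 as its terminal carbon, and C2 is bonded to the methylene group. In the azide, N3 is bonded to the anisyl ring and N9 is the terminal nitrogen, with N7 between them. In the product, C1-N3 and C2-N9 are new bonds, and C1, C2, N3, N7 and N9 make up the triazole ring. The second alkyne, the cyano group and the amino group are the same on both sides.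

The forecaster reasoned that the ester oxygen pulled on the alkyne only inductively through the methylene group, so the barrier should come down only slightly. It thought that the methoxy group on the azide would have a small effect. It reasoned that the main cost would be bending the azide and the alkyne away from linearity while little bonding was gained. The forecaster expected the two partners to stack in the reactants. It reasoned that part of that stabilisation would be lost at the transition state, and that this would raise the barrier a little.

For the two new bonds, the forecaster expected unequal lengths at the transition state. It reasoned that N9 would bond more tightly to C2 because N9 carried a large orbital coefficient, and that N3 would be held back by its aryl group and its conjugation with the ring. So the forecaster expected C2-N9 to be the shorter forming bond and C1-N3 the longer one.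

The source of the energies and structures is OrbMol v2, a neural network potential. The potential aims to copy ωB97M-V/def2-TZVPD. A small network trained on like steps at the potential's target DFT level corrected both geometries and energies. Barriers count from the complex of both partners, in gas-phase electronic energy.

The computation returns a barrier that comes to 21.9 kcal/mol. The blind forecast of 24.0 kcal/mol for the barrier was 2.1 kcal/mol too high. For the step as a whole, the energy balance is an energy change of -73.1 kcal/mol from start to end of the path. Just one starting arrangement and conformer of the partners was followed.

Now to the bonds themselves: the charges and the Wiberg bond orders stem from GFN2-xTB. In the alkyne and the azide, the saddle point shows a C1-C2 bond order of 2.60 at the saddle and an N7-N9 bond order of 2.09. The two new bonds appear there with a C1-N3 bond order of 0.24 and a C2-N9 bond order of 0.25.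

Next come the lengths, beginning with the product, which has C1-N3 of length 1.35 Å at the product end and C2-N9 measuring 1.36 Å in the path's last minimum. The calculation then has C1-N3 at 2.14 Å at the saddle point. The forecast of 2.28 Å for C1-N3 proved 0.14 Å too long. For the other new bond, the computed structure shows a C2-N9 separation of 2.16 Å at the saddle point. The forecast of 2.05 Å for C2-N9 lay 0.11 Å too short.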